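What could be known ahead of any number? The forecaster saw two reactants, `[NH:7]=[CH2:3]` and `CC(N)(O)[CH:9]([OH:4])[CH2:1]C`, two products, `C[CH2:1][CH2:3][NH2:7]` and `CC(N)(O)[CH:9]=[O:4]`, and the list of bonds that change. It saw no energy, no distance and no bond order.

The drawn structures say this much. C3-C1 forms and N7-H4 forms. C9-C1 breaks and O4-H4 breaks. C9-O4 rises to a double bond, and C3-N7 drops to a single bond. The six reacting atoms, C1, C3, N7, H4, O4 and C9, make up a ring at the transition state.

How high did the forecaster place the barrier? The forecaster reasoned that cutting a carbon-carbon bond in such a ring should be harder than a plain hydrogen transfer, because the ethyl carbon would have to bridge its two partners through stretched bonds. It thought that the amino and hydroxyl groups on the neighbouring carbon could help the growing carbonyl group somewhat, and that the nitrogen would take the hydrogen readily. The forecaster judged that this help would not cover the cost of the broken bond. How long would the breaking bonds be? The forecaster expected C9-C1 to be stretched beyond a normal single bond. It expected the hydroxyl hydrogen to sit about equally between oxygen and nitrogen. Where would the transition state stand? The forecaster reasoned that breaking and forming would be about equally advanced, and it expected a central transition state.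

What has to be known first is the geometry. The calculation gives C3-C1 at 2.48 Å and N7-H4 at 1.06 Å and C9-C1 at 2.18 Å and O4-H4 at 1.56 Å at the transition state.

Distances alone say nothing on how much bonding remains, and a measure is needed: bond orders are Wiberg bond orders in the IAO basis and charges are IAO charges, at B3LYP-D3(BJ)/def2-SVP on the data set's geometries. On the hydrogen side of the ring: O4-H4 stands at 81% of its change in bond order at the transition state, and N7-H4 stands at 77% of its change in bond order. On the carbon side: C9-C1 stands at 53% of its change in bond order, and C3-C1 stands at 30% of its change in bond order. What do the four give as a whole? By the calculation, on average the four forming and breaking bonds stand at 60% of their change in bond order. How evenly do they change? The calculation gives a synchronicity of 0.79 at the transition state. Where does the charge sit on the carbon that changes partners? The calculation finds a charge of -0.40 e on C1 at the transition state.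

Now the energies, and a convention is needed: what follows is electronic energy at B3LYP-D3/TZVP in the gas phase wherever nothing else is named, with each barrier counted from the separate reactants, each as the data set optimised it on its own. The energies are the RGD1 data set's own, at B3LYP-D3/TZVP; the set assigned the saddle point to this reaction with a trained classifier and reports no path followed from it at a DFT level; bond orders and charges are ours, at B3LYP-D3(BJ)/def2-SVP on the data set's geometries. The calculation gives a barrier in electronic energy at B3LYP-D3/TZVP in the gas phase (above the separate reactants, each as the data set optimised it on its own) that comes to 64.7 kcal/mol. What separates the two sides? The calculation gives a reaction energy of -4.2 kcal/mol in electronic energy at B3LYP-D3/TZVP in the gas phase (between the molecules of the two sides, each as the data set optimised it on its own). For the way back it gives a 68.9 kcal/mol reverse barrier in electronic energy at B3LYP-D3/TZVP in the gas phase (above the separate products, each as the data set optimised it on its own).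

What remains is the comparison, item by item. On the barrier: the blind forecast of 45.0 kcal/mol for the barrier in electronic energy at B3LYP-D3/TZVP in the gas phase (above the separate reactants, each as the data set optimised it on its own) came out 19.7 kcal/mol too low. On the breaking carbon-carbon bond: the blind forecast of 2.10 Å for C9-C1 at the transition state came out 0.08 Å too short, which counts as a hit. On the bond from oxygen to hydrogen: the forecast of 1.20 Å for O4-H4 came out 0.36 Å too short. On the position of the transition state: the blind forecast that the transition state would be central does not hold: this is a late transition state. A second calculation, at the more reliable ωB97M-V/def2-TZVP//B3LYP-D3(BJ)/def2-SVP and with each molecule at its lowest located minimum, gives this step a forward barrier of 73.1 kcal/mol.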